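Let us put the reactant on the board, `C=[CH:4][CH2:9][C-:1]=[NH2+:7]`, and read the groups around the reacting atoms. C1 is drawn with a formal negative charge and a double bond to N7, which bears two hydrogens and the formal positive charge. On the other side of C1 sits the methylene C9, and C9 in turn holds C4, the inner carbon of a vinyl group. In the product, `C=[CH:4][C:1]([NH2:7])=[CH2:9]`, the vinyl carbon C4 is bonded to C1. So C1-C4 forms, C4-C9 breaks, C1-C9 rises to a double bond, and C1-N7 drops to a single bond. The three reacting carbons form a three-membered ring at the saddle point.

What would one say from the drawing alone? The forecaster reasoned that donation from the lone pair on N7 fills the empty orbital on C1. It reasoned that this should make C1 a poor acceptor for a migrating group and should push the barrier up. The forecaster thought that a vinyl group should migrate better than an alkyl group, since its pi system could bridge both carbons. The forecaster pictured C4 above the C1-C9 bond in a triangle. It expected the old bond to be clearly stretched and the new contact to be long. The forecaster concluded that the breaking of C4-C9 should be further along than the making of C1-C4, since C1 would be reluctant to accept the new bond until the amino donation had been partly given up.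

Bond orders (Wiberg, IAO basis) and IAO charges are ours, at B3LYP-D3(BJ)/def2-SVP on the geometries of the RGD1 data set. The saddle point and the energies are that set's own: electronic energies at B3LYP-D3/TZVP in the gas phase, each side as the set optimised it. The set assigned the saddle point to this reaction with a trained classifier, and it reports no path followed from it at a DFT level.

We look at the triangle itself, and the optimised saddle point shows C1-C4 at 1.66 Å and C4-C9 at 1.77 Å at the transition state. For the forming side, the forecast of 1.95 Å for C1-C4 is 0.29 Å longer than the calculated value. The forecast of 1.75 Å for C4-C9 is 0.02 Å shorter than the calculated value and counts as a hit. How far has each bond come? In bond orders we find a C1-C4 bond order of 0.69 and a C4-C9 bond order of 0.60. Turning to the two shares: the forecast that C4-C9 would be further along than C1-C4 at the transition state does not hold: C1-C4 is further along than C4-C9 at the transition state; by the shares of their change, 65% for C1-C4 and 41% for C4-C9. The flanking bonds at this geometry show a C1-C9 bond order of 1.32 and a C1-N7 bond order of 1.28. On where the saddle point lies between the two sides, the two forming and breaking bonds have made 53% of their change in bond order on average, and the transition state is central.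

Now the energies. The calculation gives a 35.5 kcal/mol barrier above the reactant. As for that height, the blind forecast of 35.0 kcal/mol for the barrier lies 0.5 kcal/mol under the calculated value and counts as a hit. Comparing the two sides, we have a reaction energy that comes to -36.5 kcal/mol. For the way back the set has a reverse barrier of 71.9 kcal/mol above the product.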